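The forecaster could see the two drawn molecules, the list of bonds that change, and the method that was to be used. It could see no energy, no length and no bond order from the calculation.

What do the drawings show? The reaction is `N/[CH:4]=[CH:9]\N.[H]/[N:2]=[N:1]/N>>N[C:4]#[C:9]N.N[NH:1][NH2:2]`, and partner A is `N/[CH:4]=[CH:9]\N`, which bears C4, H4, H9 and C9, and partner B is `[H]/[N:2]=[N:1]/N`, which bears N1 and N2. In partner A each of the two doubly bonded carbons carries one amino group and one hydrogen. In partner B the two doubly bonded nitrogens carry one hydrogen and one amino group between them.

Which bonds must change? C4-H4 breaks and C9-H9 breaks, while N1-H4 forms and N2-H9 forms. The products as drawn are `N[C:4]#[C:9]N` and `N[NH:1][NH2:2]`. The reacting atoms C4, H4, N1, N2, H9 and C9 close a ring of six atoms at the saddle point.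

How did the forecast get from there to a barrier? The forecaster pictured both hydrogens passing across in a single cyclic event. The forecaster reasoned that making a carbon-carbon triple bond out of a double bond would cost more than the opening of the nitrogen-nitrogen double bond gives back. It thought that the amino groups on the carbons would suit the linear product less than the planar starting alkene. The amino group on the nitrogen partner was thought to make that partner a poorer taker of hydrogen. The forecaster judged that the amino groups on the alkene might ease the departure of the hydrogens, but it expected this help to count for little against the cost of the step. From all this it expected a high barrier.

And the look of the transition state? The forecaster argued that a step so costly in energy should have a transition state close to the products. It expected stretched bonds from carbon to hydrogen and new bonds from nitrogen to hydrogen already near their final lengths. It guessed a late transition state, with one length each for C4-H4 and N1-H4.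

Now to the calculation, beginning with geometry. The breaking bond on C4 starts from C4-H4 at 1.09 Å at the reactant end of the path, and the optimised saddle point has C4-H4 at 1.40 Å at the transition state. The forecast of 1.40 Å for C4-H4 was exactly right, which counts as a hit.

What of its forming counterpart? The same hydrogen is found with N1-H4 at 1.22 Å, on its way to N1-H4 at 1.02 Å at the product end of the path. For this distance, the blind forecast of 1.30 Å for N1-H4 at the transition state was 0.08 Å too long, which counts as a hit.

The other hydrogen, H9, deserves a look as well. On the carbon side, C9-H9 at the transition state, 1.46 Å, is longer than C4-H4, 1.40 Å. On the nitrogen side, N1-H4 at the transition state, 1.22 Å, and N2-H9, 1.21 Å, are about the same.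

How far have the bonds come? A word on terms is needed here: by bond order is meant the Wiberg bond order in the IAO basis, by charge the IAO charge, at B3LYP-D3(BJ)/def2-SVP. Counted that way, N1-H4 stands at 58% of its change in bond order at the transition state, and C4-H4 stands at 59% of its change in bond order. For the pair on H9, N2-H9 stands at 62% of its change in bond order, and C9-H9 stands at 62% of its change in bond order. The two bonds that only change their order are found with a C9-C4 bond order of 1.86 and an N1-N2 bond order of 1.24.

Do the two transfers go side by side? The path runs in one stage, and the computed structure carries a synchronicity of 0.98 at the transition state. On average the four forming and breaking bonds stand at 60% of their change in bond order at the transition state. On the position of the saddle point, the blind forecast that the transition state would be late holds: this is a late transition state.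

How high is the climb? The convention comes first: barriers are counted from the complex of the two partners; unless something else is named they are given in electronic energy, in the gas phase, at M06-2X/def2-TZVP//B3LYP-D3(BJ)/def2-SVP. From end to end the step has a reaction energy in electronic energy between the minima at the two ends of the path at M06-2X/def2-TZVP//B3LYP-D3(BJ)/def2-SVP in the gas phase that comes to 32.1 kcal/mol. The saddle point stands for a barrier in electronic energy above the complex of the two partners at M06-2X/def2-TZVP//B3LYP-D3(BJ)/def2-SVP in the gas phase that comes to 76.1 kcal/mol. The blind forecast of 52.0 kcal/mol for the barrier in electronic energy above the complex of the two partners at M06-2X/def2-TZVP//B3LYP-D3(BJ)/def2-SVP in the gas phase was 24.1 kcal/mol too low.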